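`C[C@@H:8]1[CH:2]=[C:7](Cl)[O:6]1`

Student: How does this four-membered ring come open, and what does the opening cost?

Tutor: How far has the O6-C8 bond stretched by the time the system reaches its saddle point? Let us begin with the drawing: `C[C@@H:8]1[CH:2]=[C:7](Cl)[O:6]1>>C/[CH:8]=[CH:2]/[C:7](Cl)=[O:6]`. The step drawn here, read from left to right, is a four-electron ring opening of a 2H-oxete. Now read the left side atom by atom. The ring has four members: O6, C7, C2 and C8. C8 carries a methyl group and a hydrogen, C7 carries the chlorine, and C2 and C7 share the ring's double bond. On the right side the ring is gone. O6-C8 breaks, and no new bond forms between atoms that were apart. O6-C7 rises to a double bond, C2-C8 rises to a double bond, and C7-C2 drops to a single bond. That gives us several things to ask. How far has the breaking bond gone at the saddle point? How far have the other three moved by then? Does either end of the breaking bond take up charge?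

A word on terms: the charges are IAO charges and the bond orders are of Wiberg's kind, in the IAO basis, at B3LYP-D3(BJ)/def2-SVP. The optimised reactant has O6-C8 at 1.49 Å at the reactant end of the path, and the saddle point shows O6-C8 at 1.98 Å at the transition state. At that same structure the calculation finds an O6-C8 bond order of 0.48, and O6-C8 has covered 48% of the way to its product bond order. And the three bonds that change order? The transition state has an O6-C7 bond order of 1.36, a C2-C8 bond order of 1.21 and a C7-C2 bond order of 1.48.

Now the two ends of the breaking bond. At the oxygen end we read -0.37 e on O6 at the reactant end of the path and -0.43 e on O6 at the transition state. At the carbon end, the one with the methyl group, we read 0.13 e on C8 at the reactant end of the path and 0.14 e on C8 at the transition state.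

Where between reactant and product does this structure lie? The saddle point is central. Is there any stop along the way? The path runs in one stage.

That leaves your question of cost. Energies are given in electronic energy at M06-2X/def2-TZVP//B3LYP-D3(BJ)/def2-SVP in the gas phase, unless something else is named, and a barrier is counted from the reactant at its lowest located minimum. How high is the climb? The calculation gives a 25.2 kcal/mol barrier in electronic energy above the reactant at its lowest located minimum at M06-2X/def2-TZVP//B3LYP-D3(BJ)/def2-SVP in the gas phase. And where does the step end? It closes with a reaction energy in electronic energy between the separate, relaxed molecules of the two sides at M06-2X/def2-TZVP//B3LYP-D3(BJ)/def2-SVP in the gas phase that comes to -33.2 kcal/mol.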